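Notes to self on the isoxazole ring-opening pair. Start from the drawings. The amino member is `N[c:6]1[n:4][o:3][cH:8][c:9]1N`, the hydrogen member is `N[c:9]1[cH:6][n:4][o:3][cH:8]1`. In each, a five-membered ring comes apart into an alkyne piece and a nitrile oxide piece: C9-C6 breaks and C8-O3 breaks. An amino group sits on C9 in both members and leaves with the alkyne `C#CN`. The one change is on C6, an atom that loses a bond and is also joined to N4. There the amino member carries a second amino group and the hydrogen member carries a hydrogen. C6 ends up as the carbon of the nitrile oxide, `NC#[N+][O-]` or `C#[N+][O-]`.

What would one guess from the structures alone? The forecaster reasoned that C6 would take on positive character as its ring bond stretches. It reasoned that the lone pair of an amino group on C6 would stabilise that charge. The forecaster argued that the same group would already weaken the C9-C6 bond in the reactant. It also thought that two amino groups on neighbouring ring carbons would leave the ring with less stabilisation to give up. The amino member was therefore expected to have the lower barrier, by a clear gap.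

Convention for the energies: barriers are counted from the minimum at the reactant end of the path; unless something else is named they are given in electronic energy, in the gas phase, at ωB97M-V/def2-TZVP//B3LYP-D3(BJ)/def2-SVP. The calculation gives the comparison directly: the barrier in electronic energy above the minimum at the reactant end of the path at ωB97M-V/def2-TZVP//B3LYP-D3(BJ)/def2-SVP in the gas phase of the amino member lies 2.2 kcal/mol above that of the hydrogen member. On the direction, the blind forecast that the amino member would have the lower barrier does not hold: the barrier in electronic energy above the minimum at the reactant end of the path at ωB97M-V/def2-TZVP//B3LYP-D3(BJ)/def2-SVP in the gas phase for the amino member, 102.8 kcal/mol, is higher than that for the hydrogen member, 100.6 kcal/mol. On the size of the gap, the blind forecast of 5.0 kcal/mol for the gap by which the amino member would lie below the other, both barriers taken in electronic energy above the minimum at the reactant end of the path at ωB97M-V/def2-TZVP//B3LYP-D3(BJ)/def2-SVP in the gas phase, came out 7.2 kcal/mol too large.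

Now the transition states, bond by bond. A note for the bond orders: the bond orders are of Wiberg's kind, in the IAO basis, at B3LYP-D3(BJ)/def2-SVP. The changed group stands on C6. C9-C6 is the bond to ask about at the start. The calculation finds that C9-C6 at the transition state of the amino member, 2.32 Å, is longer than that bond at the transition state of the hydrogen member, 2.21 Å. For its progress, the share of its change in bond order that C9-C6 has made at the transition state of the amino member, 84%, is larger than that at the transition state of the hydrogen member, 78%. Then the other breaking bond, where the two members are about the same in the C8-O3 distance and the share of its change in bond order that C8-O3 has made, all at the transition state. Within each member, at the transition state of the amino member, C8-O3 and C9-C6 are about equally far along, and C8-O3 and C9-C6 are about equally far along at the transition state of the hydrogen member. As for the position along the path, the transition state is late in both members. Where the step ends: the calculation finds that the reaction energy in electronic energy between the minima at the two ends of the path at ωB97M-V/def2-TZVP//B3LYP-D3(BJ)/def2-SVP in the gas phase for the hydrogen member, 77.8 kcal/mol, is lower than that for the amino member, 90.6 kcal/mol.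

Which C9-C6 distance at the transition state goes with the lower barrier?

In this pair the lower barrier in electronic energy above the minimum at the reactant end of the path at ωB97M-V/def2-TZVP//B3LYP-D3(BJ)/def2-SVP in the gas phase goes with the shorter C9-C6 distance at the transition state.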